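`[H]/N=C1\C[C:6](=O)[O:2]1.[H][H]>>[H]/N=C(\C[CH:6]=O)[OH:2]` Of the ring oxygen, the lactone carbonyl carbon and the two hydrogen atoms of dihydrogen, whose charge turns most toward the negative on the way to the transition state?

As drawn, a four-membered lactone ring with an exocyclic imine group meets dihydrogen and opens to an aldehyde that carries a hydroxy imine group. C6-Ha forms, O2-Hb forms, Hb-Ha breaks and C6-O2 breaks. As for the names of the two molecules, partner A is `[H][H]`, which bears Hb and Ha, and partner B is `[H]/N=C1\C[C:6](=O)[O:2]1`, which bears O2 and C6. In the calculation, where the path begins, the two partners lie side by side in one complex.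

In e, and in the order reactant end of the path, transition state, product end, the named atoms bear these IAO charges, at B3LYP-D3(BJ)/def2-SVP: Ha -0.01, -0.07, 0.11; Hb 0.01, 0.20, 0.35; O2 -0.33, -0.51, -0.46; C6 0.53, 0.48, 0.27. O2 is the ring oxygen, placed between the imine carbon and the carbonyl carbon, and the largest shift toward negative charge among the named atoms on the way to the transition state is O2's: 0.18 e. Hb is the hydrogen atom of dihydrogen that the drawing places on the hydroxy group of the product, and the largest shift toward positive charge among the named atoms on the way to the transition state is Hb's: 0.19 e. For dihydrogen, the molecule made up of the two atoms Hb and Ha, partner A as a whole bears a net charge of +0.13 e at the transition state: it has given up that much negative charge to the other partner.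

Again reactant end, transition state, product end of the path: the Wiberg orders (IAO basis, at B3LYP-D3(BJ)/def2-SVP) of the bonds that change: C6-Ha 0.00, 0.25, 0.90; O2-Hb 0.00, 0.22, 0.77; Hb-Ha 1.00, 0.52, 0.01; C6-O2 0.98, 0.31, 0.00. The reacting atoms form a ring of four atoms at the transition state. In the mode that belongs to the single imaginary frequency of 1277i cm-1 at the transition state, O2-Hb has the largest share of the stretching of the four forming and breaking bonds: 49%. Added up over the changing bonds that end at one atom, the Wiberg orders at the reactant end of the path, at the transition state and at the product end come to: O2 (O2-Hb and C6-O2): 0.98, 0.53, 0.77, lowest at the transition state; Hb (O2-Hb and Hb-Ha): 1.00, 0.74, 0.78, at the transition state neither lowest nor highest by as much as 0.10. For the opening of the lactone ring by dihydrogen, the calculation gives a 57.4 kcal/mol barrier in electronic energy above the separated molecules at ωB97M-V/def2-TZVP//B3LYP-D3(BJ)/def2-SVP in the gas phase.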